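Look at the two molecules on the board, `CC(C)/[CH:1]=[S+:4]/[O-:5]` and `CC[C:6]#[C:9]C`, and start with the groups. C1 carries an isopropyl group and one hydrogen, and it is double-bonded to S4. S4 in turn holds O5, with a positive charge drawn on sulfur and a negative one on oxygen. In the other molecule, C6 and C9 are the two ends of a triple bond: C6 bears an ethyl group and C9 bears a methyl group.

What can these two do? C1 and O5 can each take one alkyne carbon, and you then have a five-membered ring that holds C1, S4, O5, C6 and C9. There are two ways to pair the ends. Path 1 is `CC(C)/[CH:1]=[S+:4]/[O-:5].CC[C:6]#[C:9]C>>CC[C:6]1=[C:9](C)[C@@H:1](C(C)C)[S:4][O:5]1`: here C1-C9 forms and O5-C6 forms. Path 2 is `CC(C)/[CH:1]=[S+:4]/[O-:5].CC[C:6]#[C:9]C>>CC[C:6]1=[C:9](C)[O:5][S:4][C@H:1]1C(C)C`: here C1-C6 forms and O5-C9 forms. On either path C1-S4 drops to a single bond, and the ring keeps a double bond between C6 and C9.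

Which pairing would you bet on from the structures alone? The forecaster reasoned that methyl and ethyl would be nearly equal as weak alkyl donors, and that the triple bond would hardly be polarized. It expected the sulfur-oxygen unit to distort alike on both paths. The forecaster thought that the real difference would lie around the new carbon-carbon bond. The isopropyl group on C1 would come near a methyl group on path 1 and near an ethyl group on path 2. The extra carbon of that ethyl group should sit in the way of the approaching molecule. The forecaster expected that path 1 would have the lower barrier.

What follows is electronic energy at ωB97M-V/def2-TZVP on geometries from B3LYP-D3(BJ)/def2-SVP in the gas phase wherever nothing else is named, with each barrier counted from the separated molecules. On the barriers themselves, the blind forecast that path 1 would have the lower barrier does not hold: the barrier in electronic energy above the separated molecules at ωB97M-V/def2-TZVP//B3LYP-D3(BJ)/def2-SVP in the gas phase on path 1, 23.0 kcal/mol, and that on path 2, 22.5 kcal/mol, are about the same.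

Now go to the saddle points. Charges are IAO charges and bond orders are Wiberg bond orders in the IAO basis, at B3LYP-D3(BJ)/def2-SVP. How far have the new bonds come? C1-C9 has covered 34% of the way to its product bond order at the transition state of path 1, and O5-C6 has covered 26% of the way to its product bond order. For the reversed pairing, C1-C6 has covered 35% of the way to its product bond order at the transition state of path 2, and O5-C9 has covered 25% of the way to its product bond order. Where does that place the two structures on the road from reactants to products? The transition state is early in both paths.

Now set the two paths side by side. The barrier in electronic energy above the separated molecules at ωB97M-V/def2-TZVP//B3LYP-D3(BJ)/def2-SVP in the gas phase of path 2 and that of path 1 lie 0.5 kcal/mol apart, which counts as about the same. Path 2 and path 1 lie too close to name a winner.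

What about the two ends of the other molecule, C1 and O5? The two paths are about the same in the charge on C1 and the charge on O5, all at the transition state. The alkyne carbons come next: the calculation places -0.10 e on C9 at the transition state of path 1 and 0.04 e on C6. For the reversed pairing, the charges are -0.10 e on C6 at the transition state of path 2 and 0.04 e on C9.

And the two ring closures overall? The reaction energy in electronic energy between the separate, relaxed molecules of the two sides at ωB97M-V/def2-TZVP//B3LYP-D3(BJ)/def2-SVP in the gas phase on path 1, -52.3 kcal/mol, and that on path 2, -52.3 kcal/mol, are about the same. One more comparison of barriers remains for you to read: the barrier in electronic energy above the separated molecules at B3LYP-D3(BJ)/def2-SVP in the gas phase on path 1, 12.5 kcal/mol, and that on path 2, 12.1 kcal/mol, are about the same.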